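`Br/[C:6](=[CH:2]\COC[CH:7]=[CH2:1])[CH:9]=[CH2:4]`

In the reactant, a bromine sits on C6, an inner carbon of the four-carbon unit C4, C9, C6, C2, whose double bonds are C9-C4 and C2-C6. C2 carries a methylene group that leads through an ether oxygen and a second methylene group to C7. C7 is double-bonded to C1, and C1 and C4 are both bare methylene ends. With its atom labels, the step reads `Br/[C:6](=[CH:2]\COC[CH:7]=[CH2:1])[CH:9]=[CH2:4]>>Br[C:6]1=[CH:9][CH2:4][CH2:1][C@H:7]2COC[C@@H:2]21`. The step drawn here, read from left to right, is an intramolecular Diels-Alder reaction. Two bonds form, C2-C7 and C4-C1. As drawn, C2-C6, C9-C4 and C7-C1 each drop to a single bond, and C6-C9 rises to a double bond. The product holds a six-membered carbon ring, with the bromine on its double bond, fused to a five-membered ring that contains the oxygen. The ring fusion at the saddle point of this path is trans.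

From the structures alone, the forecaster reasoned that neither partner was activated, so the step should pass through a single transition state with no intermediate. It expected the short tether and the trans fusion to raise the barrier above that of a relaxed intermolecular case. The forecaster reasoned that C4-C1 would change before C2-C7 because it would join two unsubstituted ends, and that the trans tether would hold C2-C7 back. The forecaster judged that the transition state would be central, and that the path would run in one continuous stage.

Unless something else is named, an energy here is an electronic energy at B3LYP-D3(BJ)/def2-SVP in the gas phase and a barrier is counted from the minimum at the reactant end of the path. Charges are IAO charges and bond orders are Wiberg bond orders in the IAO basis. The atoms to watch along the path are C2, C7, C4 and C1: 1% into the stretch of the path in which the bonds change, the electronic energy at B3LYP-D3(BJ)/def2-SVP in the gas phase stands at 9.3 kcal/mol above the minimum at the reactant end of the path; C2-C7 is 2.59 Å long (bond order 0.06), C4-C1 is 2.83 Å long (0.06).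

Where does the transition state lie? The transition state is reached at 45% of the stretch of the path in which the bonds change. The bonds to read there are C2-C7 and C4-C1: 45% into the stretch of the path in which the bonds change, the electronic energy at B3LYP-D3(BJ)/def2-SVP in the gas phase stands at 17.8 kcal/mol above the minimum at the reactant end of the path; C2-C7 is 2.18 Å long (bond order 0.34), C4-C1 is 2.32 Å long (0.35). C2-C7 and C4-C1 are about equally far along at the transition state. As to the position of the saddle point, the blind forecast that the transition state would be central does not hold: early or late is judged here by the bond orders: on average the two forming bonds have come 34% of their way at the transition state (early under 40%, late over 60%), which makes it early; the place on the way, in per cent of the stretch, is a second measure.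

The calculation puts the climb to the saddle point at a barrier of 22.4 kcal/mol above the minimum at the reactant end of the path, in electronic energy at ωB97M-V/def2-TZVP//B3LYP-D3(BJ)/def2-SVP in the gas phase. Beside it stands a barrier of 17.8 kcal/mol above the minimum at the reactant end of the path, in electronic energy at B3LYP-D3(BJ)/def2-SVP in the gas phase. The blind forecast of 25.0 kcal/mol for the barrier in electronic energy above the minimum at the reactant end of the path at B3LYP-D3(BJ)/def2-SVP in the gas phase lies 7.2 kcal/mol over the calculated value. Concerning the sequence, the blind forecast that C4-C1 would change before C2-C7 along the path stays open: the calculation does not settle it. The forecast that the path would run in one stage holds: the path has a single stage.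

The same two bonds, C2-C7 and C4-C1, are then read once more: 74% into the stretch of the path in which the bonds change, the electronic energy at B3LYP-D3(BJ)/def2-SVP in the gas phase stands at 2.6 kcal/mol above the minimum at the reactant end of the path; C2-C7 is 1.88 Å long (bond order 0.74), C4-C1 is 1.99 Å long (0.78). From the point at 74% of that stretch the energy has 41.8 kcal/mol yet to fall to the minimum at the product end of the path. The calculation gives a reaction energy of -39.2 kcal/mol between the minima at the two ends of the path, in electronic energy at B3LYP-D3(BJ)/def2-SVP in the gas phase.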